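`Cc1cccc([C:8]#[N+:1][S-:7])c1.Cl[C:4]#[CH:6]>>Cc1cccc(-[c:8]2[n:1][s:7][c:4](Cl)[cH:6]2)c1`

`Cc1cccc([C:8]#[N+:1][S-:7])c1.OC[C:4]#[CH:6]>>Cc1cccc(-[c:8]2[n:1][s:7][c:4](CO)[cH:6]2)c1`

The pair shown is made of two reactions of a single class: from left to right as drawn, a 1,3-dipolar cycloaddition of a nitrile sulfide to an alkyne each time.

One group separates the two reactions: the chloro member carries a chlorine atom on C4 of the alkyne, and the hydroxymethyl member carries a hydroxymethyl group on that same carbon. On the left-hand side of each reaction stand two molecules. One is the nitrile sulfide, a methyl-substituted benzene ring bearing C8, with C8 triple-bonded to N1 and N1 bonded to S7, drawn with a positive charge on N1 and a negative charge on S7. The other is the alkyne, C4 triple-bonded to C6, with a hydrogen on C6. On the right-hand side stands one molecule with a new five-membered ring, made of one nitrogen, one sulfur and three carbons. For both members the new bonds are C8-C6 and S7-C4. C8-N1 and C6-C4 are triple bonds on the left-hand side and ring bonds without triple character on the right-hand side, and the charges on N1 and S7 are gone. The changed group sits directly on C4, an atom whose bonds change, on both sides of each reaction. In the chloro member the chlorine is bonded to C4; in the hydroxymethyl member the atom bonded to C4 is the methylene carbon, with the oxygen one atom out.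

Right-hand side less left-hand side, taken between the separate, relaxed molecules of the two sides: that is either member's reaction energy; only the kind of energy changes; level and medium stay B3LYP-D3(BJ)/def2-SVP and the gas phase; which member has the lower, that is the more negative, reaction energy is said only for differences above 1.0 kcal/mol; the same structures, optimised at B3LYP-D3(BJ)/def2-SVP, are used for both kinds of energy, and the harmonic frequencies come from that level; each free energy is that of ideal gases at 1 atm and 298.15 K; both reactions join two molecules into one; the entropy lost with the free motion of two molecules enters only the free energy, with a plus sign.

Taken in electronic energy, the reaction energy is -83.7 kcal/mol in the chloro member's case and -81.4 kcal/mol in the hydroxymethyl member's: a difference of 2.3 kcal/mol, and the chloro member lies lower.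

In free energy the chloro member shows a reaction energy of -67.6 kcal/mol, the hydroxymethyl member one of -63.8 kcal/mol, so that the chloro member lies 3.8 kcal/mol lower.

The difference, the hydroxymethyl member's reaction energy less the chloro member's, is what a formal exchange would cost or give: the hydroxymethyl member's reaction forwards together with the chloro member's backwards.

The chloro member's reaction energy shifts by +16.1 kcal/mol between electronic energy and free energy; the hydroxymethyl member's shifts by +17.6 kcal/mol; with its sign, the difference is +2.3 kcal/mol before and +3.8 kcal/mol after the change, 1.5 kcal/mol apart.

From 281 reactions of this class 363 pairs were formed and counted: this change of the kind of energy shifts a reaction energy by 16.9 kcal/mol and the difference within a pair by 0.3 kcal/mol, median sizes; in eight pairs out of ten the difference changes by at most 0.8 kcal/mol; ranking is possible in electronic energy for 186 pairs: in free energy the ranking comes out the same in 170, opposite in none, too close to call in 16; this pair was itself counted.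

In the case of one more pair from this class, the difference in electronic energy is kept as the estimate in free energy, with 0.8 kcal/mol either way covering eight cases out of ten; in 170 of the 186 ranked pairs the lower member stays the same; for a single reaction energy the median shift is 16.9 kcal/mol, two times the difference's 0.3 kcal/mol or more; what is measured is the change of the kind of energy, not the error of the harmonic treatment.

This pair's own difference changes by 1.5 kcal/mol between the two settings, outside the rule's 0.8 kcal/mol; in electronic energy as in free energy, the lower reaction energy belongs to the chloro member.

How often such an estimate holds was counted on some computed cases of the class; for further cases it may hold less often.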